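`CC[c:11]1[cH:2]cc[c:3]([O:7][CH2:4][CH:1]=[CH2:8])[cH:6]1>>CC[C:11]1=[CH:2]C=C[C:3](=[O:7])[C@@H:6]1[CH2:8][CH:1]=[CH2:4]`

`CC(=O)O[c:11]1[cH:2]cc[c:3]([O:7][CH2:4][CH:1]=[CH2:8])[cH:6]1>>CC(=O)O[C:11]1=[CH:2]C=C[C:3](=[O:7])[C@H:6]1[CH2:8][CH:1]=[CH2:4]`

One class holds both reactions shown: taken from left to right as drawn, either one is a Claisen-type [3,3]-sigmatropic rearrangement of an allyl vinyl or allyl aryl ether, sulfide or amine.

The ethyl member carries an ethyl group on C11 where the acetoxy member carries an acetoxy group. On the left-hand side of each reaction stands a benzene ring with that group on C11 and an allyloxy chain on C3: O7 is bonded to C3 and C4, and C4 is bonded to C1, which is double-bonded to C8. C6, bearing a hydrogen, lies between C3 and C11. On the right-hand side stands a six-membered cyclohexadienone ring, with C3 as its carbonyl carbon and C6 as a saturated ring carbon that bears a hydrogen and an allyl chain. In both reactions the C6-C8 bond forms and the O7-C4 bond breaks. C3-O7, C4-C1 and C2-C11 each rise to a double bond. C1-C8, C6-C3 and C11-C6 each drop to a single bond. The allyl chain is now attached through C8, and C4 is its methylene end. On both sides the changed group sits on C11, an atom of the C2-C11 and C11-C6 bonds, and C11 stands next to C6, the ring atom of the new C6-C8 bond.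

Right-hand side less left-hand side, taken between the reactant and the product, each at its lowest located minimum: that is either member's reaction energy; the four numbers rest on the structures optimised at B3LYP-D3(BJ)/def2-SVP, on which the harmonic frequencies are computed at the same level; a difference of 1.0 kcal/mol or less is too close to call; above that, the lower reaction energy is the more negative or less positive one; the four reaction energies are computed at B3LYP-D3(BJ)/def2-SVP for the gas phase; free energy is meant at 298.15 K, with each molecule as an ideal gas at 1 atm. For the reaction energy in electronic energy the calculation returns 9.3 kcal/mol for the ethyl member and 8.3 kcal/mol for the acetoxy member: a difference of 1.0 kcal/mol, too close to call. In free energy, 9.2 kcal/mol is computed as the reaction energy of the ethyl member, 7.4 kcal/mol as that of the acetoxy member, so that the acetoxy member lies 1.8 kcal/mol lower. Run the acetoxy member's reaction forwards and the ethyl member's backwards, on paper: the energy of that exchange is the acetoxy member's reaction energy less the ethyl member's. On going from electronic energy to free energy the reaction energy of the ethyl member shifts by -0.1 kcal/mol, the one of the acetoxy member by -0.9 kcal/mol; with its sign, the difference is -1.0 kcal/mol before and -1.8 kcal/mol after the change, 0.8 kcal/mol apart. For 1,477 pairs from 1,515 reactions of the class, a reaction energy shifts by 0.7 kcal/mol in the median, a difference by 0.6 kcal/mol (sizes only); eight in ten differences change by 1.2 kcal/mol at most; a lower member is named in electronic energy in 1,083 pairs; in free energy that member stays lower in 939, gives way in none, and the call is too close in 144; this pair was itself counted. On a further pair from this class, take the difference as it stands in electronic energy and use that value in free energy: eight pairs out of ten stay within 1.2 kcal/mol; the ranking is kept in 939 of 1,083 ranked pairs; single reaction energies are shifted more, but less than twice as much: 0.7 kcal/mol against 0.6 kcal/mol in the median; the accuracy of the harmonic treatment is not what these counts test. In this pair the difference changes by 0.8 kcal/mol, within the rule's 1.2 kcal/mol; the call is too close in electronic energy; in free energy the lower reaction energy belongs to the acetoxy member.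

How often such an estimate holds was counted on some computed cases of the class; for further cases it may hold less often.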